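What happens in this step, and what does a change of calculation do to its barrier?

Take the drawing as your starting point: `c1ccc([N-:1][N+:9]#[CH:5])cc1.FC(F)(F)C[C:2]#[CH:3]>>FC(F)(F)C[c:2]1[cH:5][n:9][n:1](-c2ccccc2)[cH:3]1`.

As drawn, from left to right, this step is a 1,3-dipolar cycloaddition of a nitrile imine to an alkyne.

Look at what sits on the reacting atoms. In the left-hand molecule, `[CH:5]#[N+:9][N-:1]c1ccccc1`, N1 carries a phenyl group and a formal negative charge. N9, its neighbour, carries a formal positive charge and has no substituent of its own. N9 is joined by a triple bond to C5, and C5 carries one hydrogen. N1, N9 and C5 make up a chain of three atoms whose two ends, N1 and C5, are the atoms that take up new bonds.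

The partner, `[CH:3]#[C:2]CC(F)(F)F`, has its triple bond between C2 and C3. C3 carries one hydrogen, and C2 carries a methylene group, which bears the trifluoromethyl group.

Two bonds form. C5-C2 joins the carbon end of the chain to the alkyne carbon with the methylene group, and N1-C3 joins the nitrogen with the phenyl group to the alkyne carbon with the hydrogen. The triple bonds drawn at C5-N9 and C2-C3 become bonds of the new ring.

In the product, `FC(F)(F)C[c:2]1[cH:5][n:9][n:1](-c2ccccc2)[cH:3]1`, C2, C5, N9, N1 and C3 make up a new five-membered ring, and the formal charges are gone. The ring bears the phenyl group on N1, the methylene group on C2 and one hydrogen each on C3 and C5.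

Geometries from B3LYP-D3(BJ)/def2-SVP; on them electronic energies in the gas phase, barriers from the separated molecules.

This step's barrier reads 11.2 kcal/mol at B3LYP/def2-SVP and 5.5 kcal/mol at B3LYP-D3(BJ)/def2-SVP, a move by -5.7 kcal/mol.

The class's own record, 112 steps computed alike: a median move of -6.0 kcal/mol, eight of ten from -7.6 kcal/mol to -4.8 kcal/mol: this step lies inside that span.

The barrier at B3LYP-D3(BJ)/def2-SVP of a next step computed alike is estimated by its barrier at B3LYP/def2-SVP with the class's median added, give or take 1.6 kcal/mol: of the steps counted, eight of ten or more bear that out.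

Taken as it is, this step's barrier at B3LYP/def2-SVP misses the one at B3LYP-D3(BJ)/def2-SVP by 5.7 kcal/mol; once the median is added the distance is 0.3 kcal/mol (the sum: 5.2 kcal/mol): within the allowance.

None of the 112 steps counted is this step.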